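How high is the barrier of this step, and which number do I quote when someone says "the barrier"?

Start with the drawing: `CC/[CH:6]=[N+:8](/C)[O-:1].CC(=O)[C:7](C)=[CH2:4]>>CC[C@H:6]1[N:8](C)[O:1][CH2:4][C@@:7]1(C)C(C)=O`. In the left-hand partner, C6 carries an ethyl group and N8 carries a methyl group. N8 bears the positive formal charge and O1 the negative one. In the right-hand partner, C7 carries a methyl group and an acetyl group, and C4 is a methylene end. Two bonds form, C6-C7 and O1-C4, and the product holds a five-membered ring.

As drawn, from left to right, this step is a 1,3-dipolar cycloaddition of a nitrone to an alkene.

From these structures alone, what might one predict? The forecaster reasoned that the acetyl group would make C7 the more electrophilic carbon and favour this orientation, but was mistaken about C7, since the acetyl group makes the far carbon, C4, the more electrophilic one. The new bond at C7 should cost extra energy, since a quaternary carbon would form there. The forecaster expected a barrier raised by that quaternary centre. The forecaster reasoned that two pi bonds would be traded for two sigma bonds, so the reaction energy should be negative. Lost conjugation between the carbonyl and the alkene should temper that gain, and the substituted ring centres should temper it as well.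

Now we need one agreed way of counting. What follows is electronic energy at ωB97M-V/def2-TZVP on geometries from B3LYP-D3(BJ)/def2-SVP in the gas phase, with each barrier counted from the separated molecules, wherever nothing else is named. On that footing the calculation finds a 15.2 kcal/mol barrier above the separated molecules, in electronic energy at ωB97M-V/def2-TZVP//B3LYP-D3(BJ)/def2-SVP in the gas phase. The blind forecast of 16.5 kcal/mol for the barrier in electronic energy above the separated molecules at ωB97M-V/def2-TZVP//B3LYP-D3(BJ)/def2-SVP in the gas phase came out 1.3 kcal/mol too high, which counts as a hit.

That is one answer to your question, and here are the others for the same saddle point, kind by kind. Zero-point vibration comes in next, and the count becomes a 16.8 kcal/mol barrier above the separated molecules, in electronic energy with zero-point energy at ωB97M-V/def2-TZVP//B3LYP-D3(BJ)/def2-SVP in the gas phase.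

The enthalpy of activation is the enthalpy difference between the saddle point and the starting molecules, which adds thermal energy and a pressure-volume term to the zero-point picture. For this step it appears as a 16.1 kcal/mol barrier above the separated molecules, in enthalpy at ωB97M-V/def2-TZVP//B3LYP-D3(BJ)/def2-SVP in the gas phase.

Free energy is the next kind, and its harmonic form yields a 30.4 kcal/mol barrier above the separated molecules, in free energy (harmonic, 1 atm) at ωB97M-V/def2-TZVP//B3LYP-D3(BJ)/def2-SVP in the gas phase. Treating the low modes after Grimme yields a 30.7 kcal/mol barrier above the separated molecules, in free energy (low modes after Grimme, 1 atm) at ωB97M-V/def2-TZVP//B3LYP-D3(BJ)/def2-SVP in the gas phase.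

The standard state is the remaining choice. With the harmonic treatment we get a 28.5 kcal/mol barrier above the separated molecules, in free energy (harmonic, 1 M) at ωB97M-V/def2-TZVP//B3LYP-D3(BJ)/def2-SVP in the gas phase. With the low modes after Grimme we get a 28.8 kcal/mol barrier above the separated molecules, in free energy (low modes after Grimme, 1 M) at ωB97M-V/def2-TZVP//B3LYP-D3(BJ)/def2-SVP in the gas phase.

Next, where does the count begin? Every barrier up to here starts at the separated molecules. The two partners also form a complex at the reactant end of the path, and that minimum is a starting point of its own. Counted from it, the saddle point stands at a 22.1 kcal/mol barrier above the complex of the two partners, in electronic energy at ωB97M-V/def2-TZVP//B3LYP-D3(BJ)/def2-SVP in the gas phase. The free-energy count from that same complex is a 27.2 kcal/mol barrier above the complex of the two partners, in free energy (harmonic, 1 M) at ωB97M-V/def2-TZVP//B3LYP-D3(BJ)/def2-SVP in the gas phase.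

Finally, where does the step lead? The two sides show a reaction energy of -27.2 kcal/mol between the separate, relaxed molecules of the two sides, in electronic energy at ωB97M-V/def2-TZVP//B3LYP-D3(BJ)/def2-SVP in the gas phase. The blind forecast of -26.0 kcal/mol for the reaction energy in electronic energy between the separate, relaxed molecules of the two sides at ωB97M-V/def2-TZVP//B3LYP-D3(BJ)/def2-SVP in the gas phase came out 1.2 kcal/mol too high, which counts as a hit. The path shows a reaction energy of -20.5 kcal/mol between the minima at the two ends of the path, in electronic energy at ωB97M-V/def2-TZVP//B3LYP-D3(BJ)/def2-SVP in the gas phase. The geometry method shows a reaction energy of -14.2 kcal/mol between the minima at the two ends of the path, in electronic energy at B3LYP-D3(BJ)/def2-SVP in the gas phase. The path computed for this step runs through the exo saddle point.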